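`C/[N:2]=[C:9](\C)[C:1](=[O:8])[NH:3]C`

Two bonds carry the step: N3-N2 forms and N3-C1 breaks. In the reactant `C/[N:2]=[C:9](\C)[C:1](=[O:8])[NH:3]C`, the carbonyl carbon C1 bears the oxygen O8, the methylamino nitrogen N3 and the imine carbon C9, and C9 is doubly bonded to N2, which holds a methyl group. In the product `C[N:2]([C:9](C)=[C:1]=[O:8])[NH:3]C`, N3 has left C1 and sits on N2. As drawn, C9-N2 drops to a single bond and C1-C9 rises to a double bond, so that C9, C1 and O8 make up a cumulated chain, with a nitrogen-nitrogen single bond beside it. The methylamino group thus moves across the C1-C9 unit, from one end of the chain N3, C1, C9, N2 to the other. At the saddle point four of the five labelled atoms form a ring, and the C1-O8 bond, which is drawn double on both sides and changes only in its computed order, lies outside it.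

Such a step raises three questions. How high is the barrier? How far does that number depend on the level at which it is evaluated? What does the step cost between its two minima? For the conventions, the level is B3LYP-D3(BJ)/def2-SVP in the gas phase and the energies are given in electronic energy, unless something else is named; a barrier is counted from the minimum at the reactant end of the path. The saddle point and both minima were optimised at that level, and every other level is a single point on those geometries.

The shifts are taken in turn, beginning with the level that keeps the basis set of the optimisation. Here, in electronic energy in the gas phase, the change from B3LYP-D3(BJ)/def2-SVP to B3LYP/def2-SVP//B3LYP-D3(BJ)/def2-SVP moves the barrier, counted from the minimum at the reactant end of the path, by 0.6 kcal/mol, which counts as about the same. Next come the two levels with the triple-zeta basis set. For one of them, in electronic energy in the gas phase, the change from B3LYP-D3(BJ)/def2-SVP to M06-2X/def2-TZVP//B3LYP-D3(BJ)/def2-SVP raises the barrier, counted from the minimum at the reactant end of the path, by 3.5 kcal/mol. For the other, in electronic energy in the gas phase, the change from B3LYP-D3(BJ)/def2-SVP to ωB97M-V/def2-TZVP//B3LYP-D3(BJ)/def2-SVP raises the barrier, counted from the minimum at the reactant end of the path, by 2.2 kcal/mol.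

The barriers themselves come in the same order of levels: with the saddle point and the minima on both sides kept as optimised at B3LYP-D3(BJ)/def2-SVP, the barrier in electronic energy above the minimum at the reactant end of the path in the gas phase comes to 89.8 kcal/mol at B3LYP-D3(BJ)/def2-SVP, 90.4 kcal/mol at B3LYP/def2-SVP, 93.3 kcal/mol at M06-2X/def2-TZVP and 92.0 kcal/mol at ωB97M-V/def2-TZVP.

The reaction energy remains. The optimised minima yield a reaction energy in electronic energy between the minima at the two ends of the path at B3LYP-D3(BJ)/def2-SVP in the gas phase that comes to 59.6 kcal/mol. The second level gives a reaction energy in electronic energy between the minima at the two ends of the path at B3LYP/def2-SVP//B3LYP-D3(BJ)/def2-SVP in the gas phase that comes to 60.1 kcal/mol. The third level has a reaction energy in electronic energy between the minima at the two ends of the path at M06-2X/def2-TZVP//B3LYP-D3(BJ)/def2-SVP in the gas phase that comes to 58.4 kcal/mol. The fourth level has a reaction energy in electronic energy between the minima at the two ends of the path at ωB97M-V/def2-TZVP//B3LYP-D3(BJ)/def2-SVP in the gas phase that comes to 58.5 kcal/mol.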